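`O=c1o[cH:3][cH:8][cH:1][c:6]1Cl.CS[C:2]#[C:4]C>>CS[C:2]1=[C:4](C)[C@H:3]2OC(=O)[C@:6]1(Cl)[CH:1]=[CH:8]2`

`O=c1o[cH:3][cH:8][cH:1][c:6]1C(F)(F)F.CS[C:2]#[C:4]C>>CS[C:2]1=[C:4](C)[C@@H:3]2OC(=O)[C@@:6]1(C(F)(F)F)[CH:1]=[CH:8]2`

The two reactions drawn here belong to one class: read from left to right, each is a Diels-Alder reaction of a 2-pyrone with an alkyne.

The alkyne is the same in the chloro member and in the trifluoromethyl member: C2 and C4 are joined by a triple bond, C2 carries a sulfur atom with a methyl group on it, and C4 carries a methyl group. The pyrone skeleton is shared as well. It is a six-membered ring of five carbon atoms and one oxygen atom, with a carbonyl group next to the ring oxygen. Going round from the ring oxygen, away from the carbonyl carbon, the ring runs through C3, C8, C1 and C6, and C6 is bonded to the carbonyl carbon. C3, C8 and C1 each bear a hydrogen atom. In each reaction two bonds form, C6-C2 and C3-C4, and no bond is drawn as breaking. C6-C1 and C8-C3 each drop to a single bond, C1-C8 rises to a double bond, and the triple bond C2-C4 becomes a double bond. The one group that is changed stands on C6: a chlorine atom in the chloro member, a trifluoromethyl group, bound through its carbon, in the trifluoromethyl member. C6 is thus an atom that gains a bond, and the group stays on it. Each product is a bridged bicyclic lactone: C3 and C6 are the bridgeheads, and three bridges link them, one through the ring oxygen and the carbonyl carbon, one through C1 and C8, one through C2 and C4.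

Every barrier below is an electronic energy in the gas phase; both levels use one set of geometries, optimised at B3LYP-D3(BJ)/def2-SVP; either member's barrier starts from the separated molecules; two barriers that lie 1.0 kcal/mol or less apart count as too close to call.

At M06-2X/def2-TZVP one finds a barrier of 22.2 kcal/mol for the chloro member and of 24.2 kcal/mol for the trifluoromethyl member; the chloro member's is the lower by 2.0 kcal/mol.

The chloro member comes to a barrier of 21.7 kcal/mol at ωB97M-V/def2-TZVP, the trifluoromethyl member to one of 23.9 kcal/mol: the two lie 2.2 kcal/mol apart, and the chloro member has the lower barrier.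

The chloro member's barrier moves by -0.5 kcal/mol from M06-2X/def2-TZVP to ωB97M-V/def2-TZVP, the trifluoromethyl member's by -0.3 kcal/mol: the gap (the trifluoromethyl member's barrier less the chloro member's) goes from +2.0 kcal/mol to +2.2 kcal/mol and so moves by 0.2 kcal/mol.

Over 533 counted pairs, made of 315 reactions of this class, the median size of a barrier's move is 0.5 kcal/mol, that of a gap's move 0.3 kcal/mol; 0.6 kcal/mol or less is the move of eight gaps in ten; the order that is called at M06-2X/def2-TZVP, in 319 pairs, stands at ωB97M-V/def2-TZVP in 273, is turned round in none and is too close to call in 46; the count takes in this pair too.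

With a further pair of the class in view, the gap at ωB97M-V/def2-TZVP is usually found within 0.6 kcal/mol of the gap at M06-2X/def2-TZVP; the barriers themselves move somewhat further: 0.5 kcal/mol in the median against 0.3 kcal/mol, less than twice as far; these numbers leave aside how near either level comes to the truth.

Worked on this pair: a move of 0.2 kcal/mol, within the allowance of 0.6 kcal/mol; the order of the two holds, with the chloro member the lower at M06-2X/def2-TZVP as at ωB97M-V/def2-TZVP.

How often such an estimate holds was counted on some computed cases of the class; for further cases it may hold less often.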